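The case is this molecule: `C[C@@H](C(=O)O)c1ccc([C@@H:3](c2ccc(F)cc2)[N:2]2[CH2:1][CH2:7][CH:4]([F:8])[CH2:5][CH2:6]2)c(-c2ccc(C(F)(F)F)cc2)c1`. Starting at the acid end, a carboxylic acid and a methyl group share a stereocentre attached to a central benzene ring. Para to that attachment, the ring holds C3, and the ortho position beside C3 carries a phenyl ring with a trifluoromethyl group at its para position. C3 also bears a phenyl ring with fluorine at its para position, and it bonds to N2, the nitrogen of a saturated ring that runs N2-C1-C7-C4-C5-C6 and returns to N2. F8 sits on C4, across the ring from N2. The moving part is this ring alone; the acid end, the biaryl and the fluorophenyl ring lie outside it. What happens here is a piperidine ring passing out of its chair. In the chair, F8 on C4 is equatorial and C3 on N2 is axial. The neural network potential OrbMol v2 gave both energies and geometries.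

The forecaster began from the unsubstituted piperidine, which pays a fair price to leave its chair and settles in a twist-boat part of the way up, and asked how the substituents shifted this baseline. The key feature was taken to be the start: C3, a branched carbon carrying aryl groups, one of them ortho-substituted, sat axial on N2 and pressed against the axial hydrogens on C7 and C5, leaving the chair strained from the outset. Leaving the chair, the forecaster reasoned, let N2 flatten slightly and swung C3 toward a pseudo-equatorial direction, releasing much of that strain. Part of the relief was thought to appear already on the way up, so both the barrier and the end energy were expected to fall below the baseline. F8 on C4 was judged small, its dipole shifting against the nitrogen lone pair for only a trifling energy. The fluorophenyl and biaryl groups beside C3 were taken to follow along with no strong net effect. The forecast therefore settled on a lowered barrier and a twist-boat sitting only a little above the strained chair.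

The calculation followed the ring along a single path, and the geometry comes first. From the chair the ring goes over to a boat-like form. The potential was trained to match ωB97M-V/def2-TZVPD. The total pucker of the ring is 0.56 Å in the chair, 0.54 Å at the top of the barrier and 0.71 Å in the boat-like form. The total of the bond angles around N2 is about 335° in the chair, 334° at the top of the barrier and about 335° in the boat-like form. The energies come next. Numbers mean gas-phase electronic energy, measured from the starting minimum. The path begins with a climb of 7.7 kcal/mol to the saddle point. The barrier is that of a single initial conformer. Against the forecast, the guess for the barrier, 8.0 kcal/mol, turned out 0.3 kcal/mol too high. The end lies 4.4 kcal/mol above the start, and for the end minus the start the forecast stood at 2.0 kcal/mol, 2.4 kcal/mol too low. The boat-like form then sits behind a return barrier of 3.3 kcal/mol. Whether this chair is the lower of the two was not computed. The step ends short of the other chair, which was left out.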